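An answer starts with the groups next to copper, in the step drawn here: `[Cu:2]<-1(<-[C:1]2N(C(C)=C(C)N2C)C)(<-[CH2:4]=[CH:3]1C/N=C/N1CCC(CC1)C(c1ccccc1)c1ccccc1)[B:5]1OCCO1>>[Cu:2](<-[C:1]1N(C(C)=C(C)N1C)C)[C@@H:3](C/N=C/N1CCC(CC1)C(c1ccccc1)c1ccccc1)[CH2:4][B:5]1OCCO1`. An arrow in the drawing shows a ligand atom that lends electrons to the metal, and neighbouring carbons with arrows are held side-on as one unit. In the starting complex Cu2 bears a tetramethyl imidazolylidene carbene and a boryl group. C3 and C4 form the alkene held on Cu2, and C3 carries a methylene tail that ends in an amidine and a diphenylmethyl piperidine.

What kind of step is this? The drawing shows an insertion of an alkene into a copper-boron bond that leaves copper on the inner carbon. Which bonds change? As the drawing has it, C4-B5 forms, and Cu2-B5 and Cu2-C4 break. What stands behind the values given below? Both geometries and energies come from OrbMol v2, which is a neural network potential; OrbMol v2 was fitted to ωB97M-V/def2-TZVPD, and a small network taught at that level on like steps corrected both geometries and energies. The complex was treated as a singlet at all three points. The drawing fixed the direction of addition, the calculation did not choose it, and the direction that puts Cu2 on C4 is not covered here. No other reactive group of the molecule was examined.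

The forecaster saw the drawing, the kind of step, the method and a note on the starting form, and no number. The forecaster took the carbene for a strong, compact donor whose small methyl groups left it mainly an electronic spectator, pushing density toward copper and keeping the boryl group nucleophilic. It reasoned that the empty boron orbital could accept density from the bound alkene as C4 approached B5, and it pictured a four-centre migration with an early, low saddle point. It judged C4 unhindered, with boron going there and copper keeping the substituted carbon C3. It expected a moderate barrier rather than a tiny one, since the unactivated alkene got no conjugative help and the bound complex had to lose some back-donation and distort. It reasoned that a strong carbon-boron bond and a copper-carbon bond, replacing a weak side-on hold and a copper-boron bond, made the step strongly downhill, with the remote tail playing almost no part. It expected the copper-boron bond to stretch only modestly at the transition state, as boron still leaned on copper while bonding to C4.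

How much energy does the step take? Values are gas-phase electronic energy, measured from the starting form. The calculation found a 12.2 kcal/mol barrier. The barrier is that of a single starting conformer. For the barrier the guess stood at 10.0 kcal/mol, 2.2 kcal/mol too low. The second minimum sits 21.3 kcal/mol below the first. On the end minus the start the forecaster said -25.0 kcal/mol, which is 3.7 kcal/mol too low. The same profile gives 33.5 kcal/mol for the reverse step.

What happens to the bonds on copper? At the start Cu2-B5 is 2.05 Å, at the transition state 2.08 Å. The guess of 2.15 Å for Cu2-B5 at the saddle point ended up 0.07 Å too long. Cu2-C4 reads 2.03 Å at the saddle, against 2.00 Å at the start and 2.96 Å at the end. At the start Cu2-C3 is 2.09 Å, at the saddle point 2.00 Å, at the end 1.95 Å. Cu2-C1 goes from 1.97 Å through 1.91 Å in the transition structure to 1.92 Å.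

What happens in the new carbon-boron unit? C3-C4 passes from 1.39 Å at the start to 1.48 Å in the transition structure and to 1.55 Å at the end. At the end C4-B5 stands at 1.55 Å. The saddle-point length of C4-B5 is left out, as the method fixes it less well.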